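As drawn, the reaction is `COc1ccc(Cc2oc3c(Cl)cc(C(C)(C)C)[c:9]([O-:1])c3c2C)cc1.[CH3:6][Br:4]>>COc1ccc(Cc2oc3c(Cl)cc(C(C)(C)C)[c:9]([O:1][CH3:6])c3c2C)cc1.[Br-:4]`.

Start with what stands on the reacting atoms. O1 carries the negative charge and is bonded to the ring carbon C9. One neighbour of C9 bears a tert-butyl group. The other neighbour is a ring-fusion carbon shared with the furan ring, and the next carbon of that furan ring carries a methyl group. The chlorine and the methoxy-bearing benzyl group stand on carbons that are not next to C9. The other reacting centre, C6, carries three hydrogens and Br4.

The change drawn is a halide displacement at carbon by an aryloxide.

Which bonds have to change? O1-C6 forms and C6-Br4 breaks. On the right-hand side, O1 is bonded to both C9 and C6, and bromide stands alone as an anion. The bond C9-O1 is drawn single on both sides.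

What length does the breaking bond have to begin with? In the calculation, the bromomethane has a C6-Br4 separation of 1.96 Å at the path's start.

How long are the two bonds at the transition state, and does O1 meet C6 in line with Br4 or from the side? The optimised structure shows lengths of 2.04 Å for O1-C6 and 2.37 Å for C6-Br4 in the transition structure, with O1-C6-Br4 at 177° in the transition structure. For comparison, the new ether link in the product has an O1-C6 separation of 1.44 Å at the end of the path.

One note before the bonds are weighed: bond orders (Wiberg) and charges stem from GFN2-xTB.

How much of each bond is present at the transition state? The transition state carries a bond order of 0.32 for O1-C6 at the transition state and a bond order of 0.56 for C6-Br4. What of the link between O1 and the ring, drawn single throughout? The same structure has a bond order of 1.30 for C9-O1.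

Which partner gives electrons? In the computed structure, the substrate has given up charge at the saddle point, and the bromomethane has taken up charge at the saddle point.

That leaves the energies: how high is the barrier, and where does the step come out?

The energies and structures were obtained with a neural network potential, OrbMol v2.

For the energies, the measure is gas-phase free energy (298 K and 1 atm, low modes after Grimme), from the separated molecules, except where stated.

The calculation puts this step at a barrier of 16.4 kcal/mol. The path began from one initial conformer.

For the balance of the two sides, the step has a reaction energy that comes to -1.0 kcal/mol between the separated, relaxed molecules of the two sides. The potential approximates ωB97M-V in def2-TZVPD.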